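`[H]/[N:5]=[CH:8]\N.C[CH:3](N)[OH:9]`

I start with the ring. Six atoms carry all the change at the saddle point: O9, H9, N5, C8, H3, C3, and back to O9. I check that against the structures.

One partner is `C[CH:3](N)[OH:9]`. Its C3 bears a methyl group, an amino group, the hydrogen H3 and the hydroxyl oxygen O9, which holds H9. The other partner is `[H]/[N:5]=[CH:8]\N`. Here N5 is doubly bonded to C8, and C8 also bears an amino group.

Now the products, `C[C:3](N)=[O:9]` and `N[CH2:8][NH2:5]`. Two hydrogens have changed owner. H9-O9 breaks. N5-H9 forms. H3-C3 breaks. C8-H3 forms. That is four bonds to hydrogen. Two bonds of the heavy atoms answer them. C3-O9 rises to a double bond. C8-N5 drops to a single bond. I count again: six bonds, six atoms, one ring. Good. One molecule hands over two hydrogens, the other takes them up.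

Next, the energies. I fix the convention and then leave it alone: what follows is electronic energy at B3LYP-D3(BJ)/def2-SVP in the gas phase wherever nothing else is named, with each barrier counted from the separated molecules. The geometries of the saddle point and of the minima on both sides come from B3LYP-D3(BJ)/def2-SVP. Every other level is a single point on those geometries.

My questions are these. How high is the barrier at the geometry's own level? What does each of the other three levels give for it? How does the reaction energy move from level to level? By how much does each barrier differ from the one at the geometry's own level?

Barriers come before anything else. The calculation gives a barrier of 18.0 kcal/mol in electronic energy above the separated molecules at B3LYP-D3(BJ)/def2-SVP in the gas phase. Taking away the dispersion term in the name, I get a barrier of 23.5 kcal/mol in electronic energy above the separated molecules at B3LYP/def2-SVP//B3LYP-D3(BJ)/def2-SVP in the gas phase. The next functional gives a barrier of 29.4 kcal/mol in electronic energy above the separated molecules at M06-2X/def2-TZVP//B3LYP-D3(BJ)/def2-SVP in the gas phase. The fourth level gives a barrier of 28.8 kcal/mol in electronic energy above the separated molecules at ωB97M-V/def2-TZVP//B3LYP-D3(BJ)/def2-SVP in the gas phase.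

Now the two sides of the reaction. The calculation gives a reaction energy of -15.8 kcal/mol in electronic energy between the separate, relaxed molecules of the two sides at B3LYP-D3(BJ)/def2-SVP in the gas phase. In the same order of levels, next comes a reaction energy of -16.1 kcal/mol in electronic energy between the separate, relaxed molecules of the two sides at B3LYP/def2-SVP//B3LYP-D3(BJ)/def2-SVP in the gas phase. Then comes a reaction energy of -13.9 kcal/mol in electronic energy between the separate, relaxed molecules of the two sides at M06-2X/def2-TZVP//B3LYP-D3(BJ)/def2-SVP in the gas phase. The fourth value is a reaction energy of -14.9 kcal/mol in electronic energy between the separate, relaxed molecules of the two sides at ωB97M-V/def2-TZVP//B3LYP-D3(BJ)/def2-SVP in the gas phase.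

What remains is the shifts of the barrier, same order again. According to the calculation, going from B3LYP-D3(BJ)/def2-SVP to B3LYP/def2-SVP//B3LYP-D3(BJ)/def2-SVP, in electronic energy in the gas phase, raises the barrier, counted from the separated molecules, by 5.4 kcal/mol. For the next functional, going from B3LYP-D3(BJ)/def2-SVP to M06-2X/def2-TZVP//B3LYP-D3(BJ)/def2-SVP, in electronic energy in the gas phase, raises the barrier, counted from the separated molecules, by 11.3 kcal/mol. For the fourth level, going from B3LYP-D3(BJ)/def2-SVP to ωB97M-V/def2-TZVP//B3LYP-D3(BJ)/def2-SVP, in electronic energy in the gas phase, raises the barrier, counted from the separated molecules, by 10.8 kcal/mol.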